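What can I read off these two molecules, and which bonds does their reaction make?

Start with the groups at the reacting atoms in `c1ccc([C:5]([CH:2]=[C:6]=[O:4])=[O:7])cc1.FC(F)(F)[C:9]#[CH:8]>>FC(F)(F)[c:9]1[c:6](=[O:4])[cH:2][c:5](-c2ccccc2)[o:7][cH:8]1`: O7 belongs to a carbonyl group whose carbon C5 bears a phenyl ring, C6 bears O4, C9 bears a trifluoromethyl group and C8 bears a hydrogen.

The step drawn here, read from left to right, is a [4+2] cycloaddition of an alpha-oxoketene with an alkyne to a 4H-pyran-4-one.

On the left, `[O:4]=[C:6]=[CH:2][C:5](=[O:7])c1ccccc1` is the ketene, an open chain in which C5 is singly bonded to C2, C2 carries one hydrogen and is doubly bonded to C6, and C6 is doubly bonded to O4. Its partner `[CH:8]#[C:9]C(F)(F)F` is the alkyne, with C8-C9 as its triple bond. On the right, `O=c1cc(-c2ccccc2)occ1C(F)(F)F` has a new six-membered ring of five carbons and one oxygen.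

Two bonds form, and the two ends of the alkyne are distinct in the drawing. O7-C8 is a new bond from the carbonyl oxygen of the ketene to the alkyne carbon with the hydrogen. C6-C9 is a new bond from the ketene carbon that holds O4 to the alkyne carbon with the trifluoromethyl group. No pair of atoms loses its bond outright, but several bonds are drawn differently on the right. O7-C5 drops to a single bond, and O7 is now the ring oxygen. C2-C6 drops to a single bond. C5-C2 rises to a double bond. C8-C9 is drawn as a double bond in the ring. Read from the oxygen, the ring atoms are O7, C5, C2, C6, C9 and C8.

Reaction energies are differences between the separate, relaxed molecules of the two sides; both levels are run on one set of geometries, from B3LYP-D3(BJ)/def2-SVP; the energies are electronic, in the gas phase.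

This step's reaction energy reads -68.0 kcal/mol at B3LYP-D3(BJ)/def2-SVP and -60.8 kcal/mol at ωB97M-V/def2-TZVP: the reaction energy shifts by +7.2 kcal/mol.

Over 277 counted steps of this class, the same change of level shifts the reaction energy by +6.0 kcal/mol in the median, by +4.5 kcal/mol to +7.2 kcal/mol in eight of ten; this step, one of those counted, lies at the upper end of that span.

For a further step in this class, the reaction energy at ωB97M-V/def2-TZVP is estimated as the one at B3LYP-D3(BJ)/def2-SVP plus 6.0 kcal/mol, with a margin of 1.5 kcal/mol, that span's farthest reach from its median; it is the shift's spread that the margin measures: how near either level comes to the true value is another matter.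

Applied to this step, the rule turns -68.0 kcal/mol into -62.0 kcal/mol (plus 6.0 kcal/mol); the calculation at ωB97M-V/def2-TZVP has -60.8 kcal/mol; the difference, 1.2 kcal/mol, is inside the margin.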